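Let me start from the drawing: `CCOc1cccc[n:2]1.C[C:6]1(C(F)(F)F)[O:1][O:3]1>>CCOc1cccc[n+:2]1[O-:1].C[C:6](C(F)(F)F)=[O:3]`.

On the left stands a six-membered ring with one nitrogen, N2. One ring carbon next to N2 carries an ethoxy group. The other ring neighbour of N2 carries a hydrogen. The second molecule has a three-membered ring of C6, O1 and O3. C6 carries a methyl group and a trifluoromethyl group. The two oxygens are bonded to each other and to C6, and to nothing else. On the right, O1 sits on N2, with a formal plus charge on N2 and a formal minus charge on O1. O3 stays on C6. Now I can list the changes. N2-O1 forms. O1-O3 breaks. O1-C6 breaks. O3-C6 rises to a double bond. The ethoxy group and both groups on C6 stay where they are.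

As drawn, from left to right, this step is an oxidation of a pyridine at nitrogen to its N-oxide by a dioxirane.

I take the saddle point and the minima on both sides as optimised at B3LYP-D3(BJ)/def2-SVP, in gas phase. Every other level is a single point on those structures. Two things are open. What does each level do to the barrier? What does each level give for the reaction energy? Unless the sentence names something else, read every energy as electronic energy at B3LYP-D3(BJ)/def2-SVP in the gas phase and every barrier as measured from the complex of the two partners.

Shifts first. I keep the basis set of the geometry's level and change the functional. With B3LYP-D3(BJ)/def2-SVP as the reference, ωB97X-D/def2-SVP//B3LYP-D3(BJ)/def2-SVP gives a barrier, counted from the complex of the two partners, that is 8.8 kcal/mol higher, in electronic energy in the gas phase. Now two levels that share one functional and differ in basis set. With B3LYP-D3(BJ)/def2-SVP as the reference, M06-2X/6-311+G(d,p)//B3LYP-D3(BJ)/def2-SVP gives a barrier, counted from the complex of the two partners, that is 10.1 kcal/mol higher, in electronic energy in the gas phase. Then, with B3LYP-D3(BJ)/def2-SVP as the reference, M06-2X/def2-TZVP//B3LYP-D3(BJ)/def2-SVP gives a barrier, counted from the complex of the two partners, that is 13.1 kcal/mol higher, in electronic energy in the gas phase.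

Now the barriers themselves, in the same order. I begin with a 12.0 kcal/mol barrier above the complex of the two partners, in electronic energy at B3LYP-D3(BJ)/def2-SVP in the gas phase. Beside it I set a 13.0 kcal/mol barrier above the complex of the two partners, in electronic energy at B3LYP/def2-SVP//B3LYP-D3(BJ)/def2-SVP in the gas phase. Then I write down a 20.8 kcal/mol barrier above the complex of the two partners, in electronic energy at ωB97X-D/def2-SVP//B3LYP-D3(BJ)/def2-SVP in the gas phase. Next comes a 22.1 kcal/mol barrier above the complex of the two partners, in electronic energy at M06-2X/6-311+G(d,p)//B3LYP-D3(BJ)/def2-SVP in the gas phase. The last one is a 25.1 kcal/mol barrier above the complex of the two partners, in electronic energy at M06-2X/def2-TZVP//B3LYP-D3(BJ)/def2-SVP in the gas phase.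

Now the other end of the path. How much energy lies between the two minima at each level? I keep the same order. I start from a reaction energy of -30.2 kcal/mol between the minima at the two ends of the path, in electronic energy at B3LYP-D3(BJ)/def2-SVP in the gas phase. Next to it stands a reaction energy of -30.6 kcal/mol between the minima at the two ends of the path, in electronic energy at B3LYP/def2-SVP//B3LYP-D3(BJ)/def2-SVP in the gas phase. The calculation then gives a reaction energy of -26.8 kcal/mol between the minima at the two ends of the path, in electronic energy at ωB97X-D/def2-SVP//B3LYP-D3(BJ)/def2-SVP in the gas phase. After that I have a reaction energy of -25.0 kcal/mol between the minima at the two ends of the path, in electronic energy at M06-2X/6-311+G(d,p)//B3LYP-D3(BJ)/def2-SVP in the gas phase. The final value is a reaction energy of -23.2 kcal/mol between the minima at the two ends of the path, in electronic energy at M06-2X/def2-TZVP//B3LYP-D3(BJ)/def2-SVP in the gas phase. Outside that comparison, ωB97M-V/def2-TZVP, which benchmarks usually find more accurate, gives this step a barrier of 22.5 kcal/mol and a reaction energy of -22.9 kcal/mol on the same geometries.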